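Take `OC(O)C[CH2:8][N+:6]#[C-:1]>>OC(O)C[CH2:8][C:1]#[N:6]`: C8-C1 has to be made, and C8-N6 has to be broken. A class here gathers steps in which the same bonds change; in this step a carbon-carbon bond forms and a carbon-nitrogen bond breaks; its fellow members are steps that start from one molecule, from a public data set, recomputed here. In the steps of one class the same bonds change and the same ones share an atom; the members have at most 10 non-hydrogen atoms.

What is the starting molecule? You have a chain of three carbons. One end of it is a carbon that carries two hydroxyl groups and one hydrogen, a geminal diol. Next comes a plain methylene, and then C8, a second methylene. What is attached to C8? Through N6 it holds the isocyanide group: N6 is tied to C8 by a single bond and to C1 by a triple bond, and the drawing puts a formal plus charge on N6 and a formal minus charge on C1. Look at C1 in this reactant: it is the terminal atom of the molecule, with the triple bond as its only link. And what does C8 bear beyond N6? Two hydrogens and the methylene of the chain. Count the non-hydrogen atoms and you get seven. What is new in the product, a nitrile? C8 now holds C1, C1 bears C8 and N6, N6 is the terminal atom, and neither C1 nor N6 carries a formal charge.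

The two barriers told here count from the minimum at the reactant end of the path; in this class one molecule passes through the saddle point; all at B3LYP-D3(BJ)/def2-SVP in the gas phase, the geometries and harmonic frequencies too. The zero-point energy is the vibrational energy left at absolute zero; the saddle point's share less the starting point's is added to the electronic barrier. A correction of -1.8 kcal/mol leads from this step's barrier of 43.6 kcal/mol in electronic energy to 41.8 kcal/mol with zero-point energy. 135 of this class's steps give a median correction of -1.7 kcal/mol; their middle four fifths span -2.8 kcal/mol to -1.0 kcal/mol; the step told here lies inside that range. For a further step of the class: its electronic barrier less 1.7 kcal/mol, margin 1.1 kcal/mol: enough in at least four of five counted steps. 43.6 kcal/mol less 1.7 kcal/mol leaves 41.9 kcal/mol; computed: 41.8 kcal/mol; the gap, 0.1 kcal/mol, lies inside the margin.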